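`CC(C)[C:5]#[N+:7][O-:4].C[C:2](F)=[CH2:9]`

Notes to self on this cycloaddition. Bonds that change as drawn: C5-C9 forms and O4-C2 forms. The partners are `CC(C)[C:5]#[N+:7][O-:4]`, with the isopropyl group on C5 and the formal charges on N7 and O4, and `C[C:2](F)=[CH2:9]`, where C2 carries both the methyl group and the fluorine while C9 is the plain methylene end. The whole step is `CC(C)[C:5]#[N+:7][O-:4].C[C:2](F)=[CH2:9]>>CC(C)[C:5]1=[N:7][O:4][C@@:2](C)(F)[CH2:9]1`. As drawn, C5-N7 drops to a double bond and C9-C2 drops to a single bond. The product `CC(C)[C:5]1=[N:7][O:4][C@@:2](C)(F)[CH2:9]1` holds a ring of five atoms, and C2 becomes a stereocentre bonded to O4, fluorine, methyl and C9. At the saddle point the reacting atoms form a ring of five atoms as well: C5, N7, O4, C2, C9.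

The geometries come from B3LYP-D3(BJ)/def2-SVP in the gas phase: saddle point and the minima on both sides were optimised there, and every other level is a single point on those structures.

Questions I want answered for later. How high is the climb from the two free molecules to the saddle point at the level of the geometries? What do the other levels give for the same climb? What does each give for the reaction energy? By how much does each differ from the starting value?

Convention, stated a single time: what follows is electronic energy at B3LYP-D3(BJ)/def2-SVP in the gas phase wherever nothing else is named, with each barrier counted from the separated molecules. For the climb itself, the optimised structures yield a barrier in electronic energy above the separated molecules at B3LYP-D3(BJ)/def2-SVP in the gas phase that comes to 9.8 kcal/mol.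

Now the whole set of barriers, in the order I will keep throughout: keeping the structures of the saddle point and of the minima on both sides as B3LYP-D3(BJ)/def2-SVP gave them, the barrier in electronic energy above the separated molecules in the gas phase is 9.8 kcal/mol at B3LYP-D3(BJ)/def2-SVP, 15.8 kcal/mol at B3LYP/def2-SVP, 12.8 kcal/mol at B3LYP-D3(BJ)/def2-TZVP, 12.6 kcal/mol at PBE0-D3(BJ)/def2-TZVP, 14.5 kcal/mol at ωB97M-V/def2-TZVP and 14.9 kcal/mol at ωB97X-D/6-311+G(d,p).

Reaction energies next, same order. The level of the geometries has a reaction energy of -50.4 kcal/mol in electronic energy between the separate, relaxed molecules of the two sides at B3LYP-D3(BJ)/def2-SVP in the gas phase. The second entry is a reaction energy of -44.5 kcal/mol in electronic energy between the separate, relaxed molecules of the two sides at B3LYP/def2-SVP//B3LYP-D3(BJ)/def2-SVP in the gas phase. The third entry is a reaction energy of -45.3 kcal/mol in electronic energy between the separate, relaxed molecules of the two sides at B3LYP-D3(BJ)/def2-TZVP//B3LYP-D3(BJ)/def2-SVP in the gas phase. The fourth entry is a reaction energy of -53.6 kcal/mol in electronic energy between the separate, relaxed molecules of the two sides at PBE0-D3(BJ)/def2-TZVP//B3LYP-D3(BJ)/def2-SVP in the gas phase. The fifth entry is a reaction energy of -57.0 kcal/mol in electronic energy between the separate, relaxed molecules of the two sides at ωB97M-V/def2-TZVP//B3LYP-D3(BJ)/def2-SVP in the gas phase. The sixth entry is a reaction energy of -53.6 kcal/mol in electronic energy between the separate, relaxed molecules of the two sides at ωB97X-D/6-311+G(d,p)//B3LYP-D3(BJ)/def2-SVP in the gas phase.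

Finally the shifts of the barrier against the level of the geometries, one per line of thought. In electronic energy in the gas phase, the change from B3LYP-D3(BJ)/def2-SVP to B3LYP/def2-SVP//B3LYP-D3(BJ)/def2-SVP raises the barrier, counted from the separated molecules, by 6.1 kcal/mol. In electronic energy in the gas phase, the change from B3LYP-D3(BJ)/def2-SVP to B3LYP-D3(BJ)/def2-TZVP//B3LYP-D3(BJ)/def2-SVP raises the barrier, counted from the separated molecules, by 3.1 kcal/mol. In electronic energy in the gas phase, the change from B3LYP-D3(BJ)/def2-SVP to PBE0-D3(BJ)/def2-TZVP//B3LYP-D3(BJ)/def2-SVP raises the barrier, counted from the separated molecules, by 2.8 kcal/mol. In electronic energy in the gas phase, the change from B3LYP-D3(BJ)/def2-SVP to ωB97M-V/def2-TZVP//B3LYP-D3(BJ)/def2-SVP raises the barrier, counted from the separated molecules, by 4.7 kcal/mol. In electronic energy in the gas phase, the change from B3LYP-D3(BJ)/def2-SVP to ωB97X-D/6-311+G(d,p)//B3LYP-D3(BJ)/def2-SVP raises the barrier, counted from the separated molecules, by 5.1 kcal/mol.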